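On the carbon frame of the difluoromethyl member, `O=[C:10]1[C@H:8]2[CH:4]=[C:2](C(F)(F)F)[C@@H:1]([O:11]1)[C:9](C(F)F)=[CH:7]2`, a trifluoromethyl group sits on C2 and the varied group on C9, and these two ring carbons flank C1, the bridgehead that carries O11. The other bridgehead, C8, carries C10, the carbonyl carbon of the lactone bridge, and O11 closes that bridge at C10. C1 and C8 each bear one hydrogen, and C4 and C7, the two carbons next to C8, bear only hydrogen as well. C2 is doubly bonded to C4 and C9 is doubly bonded to C7, and the carbons C1, C2, C4, C8, C7 and C9 make up one ring spanned by the lactone bridge.

The reaction, drawn for this member, is `O=[C:10]1[C@H:8]2[CH:4]=[C:2](C(F)(F)F)[C@@H:1]([O:11]1)[C:9](C(F)F)=[CH:7]2>>O=[C:10]=[O:11].FC(F)[c:9]1[cH:1][c:2](C(F)(F)F)[cH:4][cH:8][cH:7]1`. The same two bonds break in all five members: C8-C10 and C1-O11. C10 and O11 leave with the carbonyl oxygen as carbon dioxide, and the carbon ring remains as a benzene ring that carries the trifluoromethyl group and the varied group, with C1 between them.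

What differs is the group on C9. That carbon is bonded directly to C1, one of the two carbons that lose a bond, and it lies two bonds from C8 by way of C7. The trifluoromethyl group on C2 stands next to C1 in every member. The difluoromethyl member joins C9 to a saturated carbon bearing two fluorines. The methylthio member, `CS[C:9]1=[CH:7][C@@H:8]2[CH:4]=[C:2](C(F)(F)F)[C@H:1]1[O:11][C:10]2=O`, joins C9 to sulfur, which carries a methyl group. The 4-nitrophenyl, 2-pyridyl and 2-furyl members join C9 to a carbon of a ring: a benzene ring with a nitro group para to the link, a pyridine ring attached next to its nitrogen, and a furan ring attached next to its oxygen.

From the structures, the forecaster expected that C1 would take on positive character as C1-O11 loosened, and mistakenly assumed that this character would spread onto C9 as well as C7; conjugation can carry it to C7, but not to C9, the middle carbon of the allyl unit, or into a group there. On that mistaken premise, a group on C9 should feel that charge strongly. The forecaster reasoned that a lone-pair donor like the methylthio group would ease the loosening and give the lowest barrier. The 2-furyl group was thought to do the same job more weakly through its ring and should come next. The 2-pyridyl group should stand in the middle, offering conjugation with a withdrawing bias. The forecaster judged that the 4-nitrophenyl group would destabilise the cationic character and lie higher. On the same mistaken premise, the forecaster argued that the difluoromethyl group would give the highest barrier, since it would offer no pi system to spread the charge.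

Energies now enter the account, and barriers are counted from the minimum at the reactant end of the path; unless something else is named they are given in electronic energy, in the gas phase, at ωB97M-V/def2-TZVP//B3LYP-D3(BJ)/def2-SVP. The blind forecast that the barriers would rise in the order the methylthio member, the 2-furyl member, the 2-pyridyl member, the 4-nitrophenyl member and the difluoromethyl member stays open: the calculation does not settle it: in rising order of the barrier in electronic energy above the minimum at the reactant end of the path at ωB97M-V/def2-TZVP//B3LYP-D3(BJ)/def2-SVP in the gas phase: the 2-pyridyl member, 20.1 kcal/mol, and the difluoromethyl member, 20.1 kcal/mol, and the methylthio member, 20.5 kcal/mol, and the 2-furyl member, 20.8 kcal/mol, and the 4-nitrophenyl member, 20.8 kcal/mol, about the same. The calculation gives a range of 0.7 kcal/mol between the lowest and the highest value of the barrier in electronic energy above the minimum at the reactant end of the path at ωB97M-V/def2-TZVP//B3LYP-D3(BJ)/def2-SVP in the gas phase in the series.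

What about the reaction energy, member by member? In rising order of the reaction energy in electronic energy between the minima at the two ends of the path at ωB97M-V/def2-TZVP//B3LYP-D3(BJ)/def2-SVP in the gas phase: the methylthio member, -48.3 kcal/mol, and the 2-pyridyl member, -47.8 kcal/mol, and the difluoromethyl member, -47.8 kcal/mol, and the 2-furyl member, -47.5 kcal/mol, and the 4-nitrophenyl member, -47.5 kcal/mol, about the same.

A second question concerns the two breaking bonds at the saddle point. For that question, the charges are IAO charges and the bond orders are of Wiberg's kind, in the IAO basis, at B3LYP-D3(BJ)/def2-SVP. In these terms, the transition state is central in all five members. C8-C10 stands at 32% of its change in bond order at the transition state of the difluoromethyl member, and C1-O11 stands at 48% of its change in bond order. At the transition state of the difluoromethyl member, C8-C10 is less advanced than C1-O11. With sulfur on C9, C8-C10 stands at 33% of its change in bond order at the transition state of the methylthio member, and C1-O11 stands at 49% of its change in bond order. At the transition state of the methylthio member, C8-C10 is less advanced than C1-O11. With a nitro-bearing benzene ring on C9, C8-C10 stands at 33% of its change in bond order at the transition state of the 4-nitrophenyl member, and C1-O11 stands at 48% of its change in bond order. With a pyridine ring on C9, C8-C10 stands at 32% of its change in bond order at the transition state of the 2-pyridyl member, and C1-O11 stands at 48% of its change in bond order. Where a furan ring stands on C9, C8-C10 stands at 33% of its change in bond order at the transition state of the 2-furyl member, and C1-O11 stands at 48% of its change in bond order.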